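A blind forecaster had the structures, the bonds that change, the level and the medium to go on, and it had no number of the calculation. The reaction as drawn is `CC(C)(C)[N:9]=[N+:5]=[N-:3].C/[CH:2]=[CH:6]\C=O>>CC(C)(C)[N:9]1[N:5]=[N:3][C@H:2](C)[C@@H:6]1C=O`. As drawn, from left to right, this step is a 1,3-dipolar cycloaddition of an azide to an alkene. Partner A is `CC(C)(C)[N:9]=[N+:5]=[N-:3]`, which bears N3, N5 and N9, and partner B is `C/[CH:2]=[CH:6]\C=O`, which bears C2 and C6. In partner A the three nitrogens form a chain: N9 carries the tert-butyl group, N5 stands in the middle and N3 is the terminal atom, with no substituent. In partner B, C2 carries the methyl group and C6 carries the aldehyde group, and these two groups sit cis on the double bond. Two bonds form, N9-C6 and N3-C2, and C6-C2 drops to a single bond, as does N9-N5. The product holds a five-membered ring, which runs through N9, N5, N3, C2 and C6. The tert-butyl group stays on N9, the methyl group stays on C2 and the aldehyde group stays on C6. The path considered here is s-trans: the carbonyl group on C6 has its oxygen on the side of its bond to C6 away from the double bond C6-C2.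

The forecaster reasoned that the alkene should react mainly through the filled orbital of the azide. N9 should be the nucleophilic end of the dipole, and N3 should be its electrophilic end. The natural pairing would send N9 to C2, the carbon remote from the aldehyde group. Bonding N9 to C6 would be a mismatched pairing, and that mismatch should weaken the orbital complementarity. The forecaster expected this to raise the barrier somewhat above the cost of an azide addition to an activated alkene. The cis methyl and aldehyde groups should add a mild cost, and the tert-butyl group near C6 should add another. The forecaster inferred a definite barrier from these costs. The forecaster expected N3-C2 to be somewhat shorter than N9-C6 at the transition state. N3-C2 should link the terminal nitrogen to what the forecaster mistook for the carbon with more electron density in the alkene (the aldehyde group in fact makes C2 the electron-poor end), and N9-C6 should lie between the substituted nitrogen and the carbon bearing the aldehyde group. Both lengths should stay above that of a full single bond. The forecaster concluded that the transition state would be central on the path.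

Now the calculation. For the energies, what follows is electronic energy at ωB97M-V/def2-TZVP on geometries from B3LYP-D3(BJ)/def2-SVP in the gas phase, with each barrier counted from the separated molecules, wherever nothing else is named. Does anything stand between the two sides of the equation? The path has a single stage, and its saddle point has a single imaginary frequency of 402i cm-1. The overall step carries a -28.3 kcal/mol reaction energy at ωB97M-V/def2-TZVP//B3LYP-D3(BJ)/def2-SVP in the gas phase, in electronic energy, between the separate, relaxed molecules of the two sides. The energy of the saddle point splits into the distortion of each partner and the interaction between them: the 24.5 kcal/mol of electronic energy to distort partner A, the 10.8 kcal/mol of electronic energy to distort partner B and the electronic interaction energy of -21.8 kcal/mol between them add up to the barrier of 13.5 kcal/mol in electronic energy above the separated molecules at B3LYP-D3(BJ)/def2-SVP in the gas phase. How high is the saddle point at each method applied?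

One set of structures, the saddle point and the minima on both sides as optimised at B3LYP-D3(BJ)/def2-SVP, gives a barrier in electronic energy above the separated molecules in the gas phase of 13.5 kcal/mol at B3LYP-D3(BJ)/def2-SVP, 12.2 kcal/mol at B3LYP-D3(BJ)/6-31G(d), 16.3 kcal/mol at M06-2X/6-31G(d), 17.2 kcal/mol at ωB97X-D/def2-SVP and 19.2 kcal/mol at ωB97M-V/def2-TZVP. The blind forecast of 20.0 kcal/mol for the barrier in electronic energy above the separated molecules at ωB97M-V/def2-TZVP//B3LYP-D3(BJ)/def2-SVP in the gas phase proved 0.8 kcal/mol too high, which counts as a hit.

What do the two new bonds measure? The closed ring has N9-C6 measuring 1.46 Å at the product end of the path. The saddle point has N9-C6 measuring 2.17 Å at the transition state. The forecast of 2.30 Å for N9-C6 proved 0.13 Å too long, which counts as a hit. Turning to the other new bond, the closed ring has N3-C2 measuring 1.48 Å at the product end of the path. The saddle point has N3-C2 measuring 1.97 Å at the transition state. The forecast of 2.15 Å for N3-C2 proved 0.18 Å too long.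

How far have the bonds come at the saddle point? The bond orders are of Wiberg's kind, in the IAO basis and the charges are IAO charges, at B3LYP-D3(BJ)/def2-SVP. The new bonds appear with N9-C6 with a bond order of 0.32 at the transition state and N3-C2 with a bond order of 0.46. Inside partner A the saddle point has N9-N5 with a bond order of 1.48 and N5-N3 with a bond order of 1.98, and inside partner B it has C6-C2 with a bond order of 1.40. N9-C6 has covered 33% of the way to its product bond order, and N3-C2 has covered 47% of the way to its product bond order. Over the pair, the two forming bonds have made 40% of their change in bond order on average, with a synchronicity of 0.82 at the transition state. The blind forecast that the transition state would be central does not hold: the transition state is early.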